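The question is how high the barrier of this step lies and what that number depends on: `COC(OC)[n:1]1[n:5][c:4](-c2ccccc2)[o:3][c:2]1=O>>COC(OC)[N-:1][N+:5]#[C:4]c1ccccc1.O=[C:2]=[O:3]`.

The reactant holds a five-membered ring. A dimethoxymethyl group sits on N1 and a phenyl group on C4. C2 carries the carbonyl oxygen and stands between N1 and O3, while N5 links N1 to C4. The two sides of the drawing show that C4-O3 and N1-C2 break, so C2 and O3 leave as carbon dioxide and N1, N5 and C4 remain in the other product. The step drawn here, read from left to right, is a loss of carbon dioxide from a 1,3,4-oxadiazol-2(3H)-one to a nitrile imine.

From the structures one would expect breaking the ring to be costly. The forecaster reasoned that the phenyl group on C4 would lower both the barrier and the reaction energy somewhat. The dimethoxymethyl group on N1 should help modestly. The nitrile imine should be a high-energy fragment, and carbon dioxide should not compensate for it, so the reaction should lie uphill.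

The count needs a convention: unless something else is named, an energy here is an electronic energy at ωB97M-V/def2-TZVP on geometries from B3LYP-D3(BJ)/def2-SVP in the gas phase, and a barrier is counted from the reactant at its lowest located minimum. The calculation gives a barrier of 57.1 kcal/mol in electronic energy above the reactant at its lowest located minimum at ωB97M-V/def2-TZVP//B3LYP-D3(BJ)/def2-SVP in the gas phase. The blind forecast of 38.0 kcal/mol for the barrier in electronic energy above the reactant at its lowest located minimum at ωB97M-V/def2-TZVP//B3LYP-D3(BJ)/def2-SVP in the gas phase came out 19.1 kcal/mol too low.

A separate starting point offers itself, and there the climb comes out as a barrier of 57.1 kcal/mol in electronic energy above the minimum at the reactant end of the path at ωB97M-V/def2-TZVP//B3LYP-D3(BJ)/def2-SVP in the gas phase.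

Now the level of theory. Keeping the structures of the saddle point and of the minima on both sides as B3LYP-D3(BJ)/def2-SVP gave them, the barrier in electronic energy above the reactant at its lowest located minimum in the gas phase is 52.1 kcal/mol at B3LYP-D3(BJ)/def2-SVP, 52.3 kcal/mol at B3LYP/6-31G(d), 55.0 kcal/mol at M06-2X/6-311+G(d,p), 54.8 kcal/mol at ωB97X-D/6-311+G(d,p) and 57.1 kcal/mol at ωB97M-V/def2-TZVP. One at a time, in electronic energy in the gas phase, the change from B3LYP-D3(BJ)/def2-SVP to B3LYP/6-31G(d)//B3LYP-D3(BJ)/def2-SVP moves the barrier, counted from the reactant at its lowest located minimum, by 0.2 kcal/mol, which counts as about the same. Next, in electronic energy in the gas phase, the change from B3LYP-D3(BJ)/def2-SVP to M06-2X/6-311+G(d,p)//B3LYP-D3(BJ)/def2-SVP raises the barrier, counted from the reactant at its lowest located minimum, by 3.0 kcal/mol. Then in electronic energy in the gas phase, the change from B3LYP-D3(BJ)/def2-SVP to ωB97X-D/6-311+G(d,p)//B3LYP-D3(BJ)/def2-SVP raises the barrier, counted from the reactant at its lowest located minimum, by 2.7 kcal/mol.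

A continuum solvent is the final change to the setting. Acetonitrile comes first, and going from the gas phase to a conductor-like polarizable continuum model of acetonitrile at B3LYP-D3(BJ)/def2-SVP, in electronic energy, lowers the barrier, counted from the reactant at its lowest located minimum, by 3.9 kcal/mol. With the other model, going from the gas phase to the SMD (solvation model based on density) continuum model of acetonitrile at B3LYP-D3(BJ)/def2-SVP, in electronic energy, lowers the barrier, counted from the reactant at its lowest located minimum, by 3.4 kcal/mol. Toluene comes next, and going from the gas phase to a conductor-like polarizable continuum model of toluene at B3LYP-D3(BJ)/def2-SVP, in electronic energy, lowers the barrier, counted from the reactant at its lowest located minimum, by 2.0 kcal/mol. With its other model, going from the gas phase to the SMD (solvation model based on density) continuum model of toluene at B3LYP-D3(BJ)/def2-SVP, in electronic energy, lowers the barrier, counted from the reactant at its lowest located minimum, by 1.7 kcal/mol.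

That leaves the place where the step leads. The path closes with a 43.4 kcal/mol reaction energy in electronic energy between the minima at the two ends of the path at ωB97M-V/def2-TZVP//B3LYP-D3(BJ)/def2-SVP in the gas phase. The geometry's own method gives a 37.4 kcal/mol reaction energy in electronic energy between the minima at the two ends of the path at B3LYP-D3(BJ)/def2-SVP in the gas phase. The step also shows a 48.9 kcal/mol reaction energy in electronic energy between the separate, relaxed molecules of the two sides at ωB97M-V/def2-TZVP//B3LYP-D3(BJ)/def2-SVP in the gas phase. The blind forecast of 20.0 kcal/mol for the reaction energy in electronic energy between the separate, relaxed molecules of the two sides at ωB97M-V/def2-TZVP//B3LYP-D3(BJ)/def2-SVP in the gas phase came out 28.9 kcal/mol too low.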